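`C[C@H:2]1[O:5][C:9](=O)[CH2:6][CH:3]=[C:1]1C(=O)C(F)(F)F>>C/[CH:2]=[C:1](\C(=O)C(F)(F)F)[CH:3]=[CH2:6].O=[C:9]=[O:5]`

`C[C@H:2]1[O:5][C:9](=O)[CH2:6][CH:3]=[C:1]1c1ccoc1>>C/[CH:2]=[C:1](\c1ccoc1)[CH:3]=[CH2:6].O=[C:9]=[O:5]`

One class holds both reactions shown: taken from left to right as drawn, either one is a retro-hetero-Diels-Alder loss of carbon dioxide from a 3,6-dihydro-2-pyranone to a diene.

One group on C1 separates the trifluoroacetyl member from the 3-furyl member: the trifluoroacetyl member carries its group there through the carbonyl carbon of that group, the 3-furyl member a furan ring through one of the ring carbons. On the left-hand side of each reaction stands one molecule with a six-membered ring. The ring runs C1, C2, O5, C9, C6, C3 and back to C1, with a methyl group on C2, a carbonyl oxygen on C9 and a double bond between C3 and C1. On the right-hand side stand two molecules: a diene, its chain running C2, C1, C3, C6, and carbon dioxide, built from C9, O5 and the carbonyl oxygen. Two bonds are gone, in both members alike: C6-C9 breaks and C2-O5 breaks, and the ring is open. C1-C2 rises to a double bond, C6-C3 rises to a double bond and O5-C9 rises to a double bond, while C3-C1 drops to a single bond. The changed group sits on C1 on both sides, directly on an atom whose bonds change: in the ring it stands on the carbon between C2 and C3, and in the diene on an inner carbon of the chain, between the same two atoms.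

Both reaction energies are defined alike: the difference between the separate, relaxed molecules of the two sides, with the left-hand side subtracted; the reaction energies compared are electronic ones, for the gas phase; reactants and products keep the structures optimised at B3LYP-D3(BJ)/def2-SVP, at whichever level their energy is computed; two reaction energies within 1.0 kcal/mol of each other are too close to call; otherwise the more negative one is named as the lower.

The reaction energies at M06-2X/def2-TZVP are 7.9 kcal/mol (the trifluoroacetyl member) and 5.2 kcal/mol (the 3-furyl member): a difference of 2.7 kcal/mol, and the 3-furyl member lies lower.

At ωB97M-V/def2-TZVP the trifluoroacetyl member shows a reaction energy of 8.0 kcal/mol, the 3-furyl member one of 5.3 kcal/mol; the two differ by 2.7 kcal/mol, with the 3-furyl member the lower.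

On paper, the 3-furyl member's reaction forwards and the trifluoroacetyl member's backwards add up to an exchange, whose energy is the 3-furyl member's reaction energy less the trifluoroacetyl member's.

The shifts from M06-2X/def2-TZVP to ωB97M-V/def2-TZVP are +0.1 kcal/mol (the trifluoroacetyl member) and +0.1 kcal/mol (the 3-furyl member); the difference is -2.7 kcal/mol both times: unchanged to the tenth.

From 306 reactions of this class 387 pairs were formed and counted: signs aside, the median is 0.3 kcal/mol for a reaction energy's shift and 0.3 kcal/mol for a difference's change, and 0.6 kcal/mol bounds the change in eight pairs out of ten; for the 272 pairs that can be ranked at M06-2X/def2-TZVP, the ranking at ωB97M-V/def2-TZVP is the same in 255, reversed in none and too close to call in 17; this pair was itself counted.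

Given a further pair from this class, no correction is applied: the difference at M06-2X/def2-TZVP is taken over at ωB97M-V/def2-TZVP, and eight times out of ten that misses by 0.6 kcal/mol or less; in 255 of the 272 ranked pairs the lower member stays the same; in this class one reaction energy alone shifts no more than a difference changes: 0.3 kcal/mol against 0.3 kcal/mol in the median; agreement between the two settings is counted; the accuracy of either level is a separate matter.

In this pair the difference is the same to the tenth at both settings, within the rule's 0.6 kcal/mol; at M06-2X/def2-TZVP as at ωB97M-V/def2-TZVP, the lower reaction energy belongs to the 3-furyl member.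

How often such an estimate holds was counted on some computed cases of the class; for further cases it may hold less often.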